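In `CCOC(=O)[C:9]#[N+:3][O-:4].COC[C:5]#[CH:2]>>CCOC(=O)[c:9]1[n:3][o:4][c:5](COC)[cH:2]1`, two new bonds have to be made: C9-C2 and O4-C5. In `CCOC(=O)[C:9]#[N+:3][O-:4]`, C9 carries the ester group and is triply bonded to N3, which holds O4. In `[CH:2]#[C:5]COC`, C5 carries the methoxymethyl group and is triply bonded to C2, which bears the hydrogen. C9, N3 and O4 stay linked in that sequence, and C2 stays linked to C5, so the two new bonds close a ring of five atoms in `CCOC(=O)c1cc(COC)on1`. As drawn, from left to right, this step is a 1,3-dipolar cycloaddition of a nitrile oxide to an alkyne.

How high is the barrier of this step, and what quantity does that height refer to? How far does the number move when the kind of energy, the level of theory or the medium is changed? One saddle point lies behind all the values that follow.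

Energies are given in electronic energy at ωB97M-V/def2-TZVP//B3LYP-D3(BJ)/def2-SVP in the gas phase and a barrier is counted from the separated molecules, unless something else is named. The calculation finds a 10.7 kcal/mol barrier in electronic energy above the separated molecules at ωB97M-V/def2-TZVP//B3LYP-D3(BJ)/def2-SVP in the gas phase.

What happens to this value when the bare electronic energy gives way to other kinds of energy? Zero-point energy is the vibrational energy that a molecule keeps even in its lowest quantum state. With that term in place, the step has an 11.1 kcal/mol barrier in electronic energy with zero-point energy above the separated molecules at ωB97M-V/def2-TZVP//B3LYP-D3(BJ)/def2-SVP in the gas phase. Enthalpy is the next kind, and it brings a 10.9 kcal/mol barrier in enthalpy above the separated molecules at ωB97M-V/def2-TZVP//B3LYP-D3(BJ)/def2-SVP in the gas phase.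

Free energy comes next, in four versions that differ in the treatment of low modes and in the standard state. The starting version is a 23.2 kcal/mol barrier in free energy (harmonic, 1 atm) above the separated molecules at ωB97M-V/def2-TZVP//B3LYP-D3(BJ)/def2-SVP in the gas phase. Its counterpart with the low modes treated separately is a 24.2 kcal/mol barrier in free energy (low modes after Grimme, 1 atm) above the separated molecules at ωB97M-V/def2-TZVP//B3LYP-D3(BJ)/def2-SVP in the gas phase. The other standard state gives a 21.3 kcal/mol barrier in free energy (harmonic, 1 M) above the separated molecules at ωB97M-V/def2-TZVP//B3LYP-D3(BJ)/def2-SVP in the gas phase. Its counterpart is a 22.3 kcal/mol barrier in free energy (low modes after Grimme, 1 M) above the separated molecules at ωB97M-V/def2-TZVP//B3LYP-D3(BJ)/def2-SVP in the gas phase.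

What depends on the method and basis set, with the structures held fixed? The barrier in electronic energy above the separated molecules in the gas phase, always with the saddle point and the minima on both sides as optimised at B3LYP-D3(BJ)/def2-SVP, comes to 5.8 kcal/mol at B3LYP-D3(BJ)/def2-SVP, 9.2 kcal/mol at B3LYP/6-31G(d), 8.7 kcal/mol at B3LYP-D3(BJ)/def2-TZVP, 9.1 kcal/mol at M06-2X/6-31G(d) and 10.7 kcal/mol at ωB97M-V/def2-TZVP. From B3LYP-D3(BJ)/def2-SVP to B3LYP/6-31G(d)//B3LYP-D3(BJ)/def2-SVP the barrier, counted from the separated molecules, rises by 3.4 kcal/mol; both barriers are in electronic energy in the gas phase. Likewise, from B3LYP-D3(BJ)/def2-SVP to B3LYP-D3(BJ)/def2-TZVP//B3LYP-D3(BJ)/def2-SVP the barrier, counted from the separated molecules, rises by 2.9 kcal/mol; both barriers are in electronic energy in the gas phase. Then, from B3LYP-D3(BJ)/def2-SVP to M06-2X/6-31G(d)//B3LYP-D3(BJ)/def2-SVP the barrier, counted from the separated molecules, rises by 3.3 kcal/mol; both barriers are in electronic energy in the gas phase.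

Two solvents enter last, each in two continuum models. For acetonitrile, at B3LYP-D3(BJ)/def2-SVP, in electronic energy, a conductor-like polarizable continuum model of acetonitrile in place of the gas phase raises the barrier, counted from the separated molecules, by 2.1 kcal/mol. Likewise, at B3LYP-D3(BJ)/def2-SVP, in electronic energy, the SMD (solvation model based on density) continuum model of acetonitrile in place of the gas phase raises the barrier, counted from the separated molecules, by 2.1 kcal/mol. For toluene, at B3LYP-D3(BJ)/def2-SVP, in electronic energy, a conductor-like polarizable continuum model of toluene in place of the gas phase raises the barrier, counted from the separated molecules, by 1.2 kcal/mol. Likewise, at B3LYP-D3(BJ)/def2-SVP, in electronic energy, the SMD (solvation model based on density) continuum model of toluene in place of the gas phase raises the barrier, counted from the separated molecules, by 1.6 kcal/mol.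

Where does the step lead? The step has a reaction energy of -84.8 kcal/mol in electronic energy between the minima at the two ends of the path at ωB97M-V/def2-TZVP//B3LYP-D3(BJ)/def2-SVP in the gas phase. The path has a reaction energy of -79.2 kcal/mol in electronic energy between the minima at the two ends of the path at B3LYP-D3(BJ)/def2-SVP in the gas phase.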